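`C[Si](C)(C)C[C:3]#[N+:9][N-:1]/[CH:7]=[CH:5]/C`

The bonds to be made and broken, C3-C5 among them, are read off this drawing: `C[Si](C)(C)C[C:3]#[N+:9][N-:1]/[CH:7]=[CH:5]/C>>C[Si](C)(C)C[C:3]1=[N:9][N:1]=[CH:7][C@H:5]1C`. As drawn, from left to right, this step is a 1,5-electrocyclisation of an N-vinyl nitrile imine. The reactant is an open chain with no ring in it. Its nitrile imine unit runs C3, N9, N1: C3 and N9 share a triple bond, N9 carries the formal plus charge, and N1 carries the formal minus charge. N1 is bonded to the vinyl carbon C7, and C7 is double-bonded to C5, with that double bond drawn trans. C3 carries a trimethylsilylmethyl group, C7 a hydrogen, and C5 a hydrogen and a methyl group. The product is a neutral five-membered ring holding two neighbouring nitrogens. The new bond is C3-C5, the one bond that forms as drawn, and it closes the chain end to end. C7-C5 drops to a single bond. N1-C7 rises to a double bond. C3-N9 is a triple bond on the reactant side and a double bond on the product side. No bond breaks outright, and no atom leaves. The formal charges on N9 and N1 are gone. In the product C5 has four different partners, namely the methyl group, a hydrogen, C3 and C7, and the drawing gives this stereocentre one definite configuration. The geometries come from B3LYP-D3(BJ)/def2-SVP and stay the same at both levels; the energies are electronic, in the gas phase; each reaction energy is taken between the reactant and the product, each at its lowest located minimum. From B3LYP-D3(BJ)/def2-SVP to ωB97M-V/def2-TZVP this step's reaction energy goes from -35.1 kcal/mol to -46.9 kcal/mol; the shift is -11.8 kcal/mol. Over 153 counted steps of this class, the median shift is -11.4 kcal/mol and eight of ten fall between -12.7 kcal/mol and -10.4 kcal/mol; among those counted, this step lies inside that span. With a further step of this class in hand, its reaction energy at B3LYP-D3(BJ)/def2-SVP less 11.4 kcal/mol stands for the one at ωB97M-V/def2-TZVP, with a margin of 1.3 kcal/mol, as far as that span reaches from the median; what the margin covers is the shift's spread among the counted steps, not the error of either level. For this step the rule yields -35.1 kcal/mol less 11.4 kcal/mol, that is -46.5 kcal/mol, against -46.9 kcal/mol at ωB97M-V/def2-TZVP, a gap of 0.4 kcal/mol, inside the margin; taken over unchanged, the value at B3LYP-D3(BJ)/def2-SVP would lie 11.8 kcal/mol from the one at ωB97M-V/def2-TZVP.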